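`C/[CH:3]=[CH:8]/[CH:7]=[CH:6]/C.CC[C:1](C)=[S:4]`

Six atoms make up the ring in which the bonds change: C3, C8, C7, C6, S4 and C1, joined up in `C/[CH:3]=[CH:8]/[CH:7]=[CH:6]/C.CC[C:1](C)=[S:4]>>CC[C@:1]1(C)[C@@H:3](C)[CH:8]=[CH:7][C@@H:6](C)[S:4]1`. The step drawn here, read from left to right, is a hetero-Diels-Alder reaction of a diene with a thiocarbonyl compound. Partner A is `C/[CH:3]=[CH:8]/[CH:7]=[CH:6]/C`, which bears C3, C6, C7 and C8, and partner B is `CC[C:1](C)=[S:4]`, which bears C1 and S4.

Each of C3 and C6 carries a methyl group and one hydrogen, and these two carbons are the ends of the chain of four in partner A. C1 carries a methyl group and an ethyl group, and S4 carries nothing besides its double bond to C1. Two bonds form, C3-C1 and C6-S4. C1-S4 drops to a single bond, C3-C8 and C7-C6 each drop to a single bond, and C8-C7 rises to a double bond. The product is a six-membered ring holding one sulfur atom and one remaining double bond. Do these changes pass through an intermediate, how far have they come at the transition state, and which partner gives electrons to the other?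

In the calculation, along the path the bonds change in one stage. The optimised transition state, with a single imaginary frequency of 378i cm-1, has C3-C1 at 2.34 Å and C6-S4 at 2.40 Å at the transition state. This structure has the exo shape, with the ethyl group on C1 as its reference group. The path ends with C3-C1 at 1.57 Å at the product end of the path and C6-S4 at 1.86 Å.

Lengths alone leave open how far the bonding has changed. Here, by bond order is meant the Wiberg bond order in the IAO basis, by charge the IAO charge, at B3LYP-D3(BJ)/def2-SVP. The two new bonds appear as C3-C1 with a bond order of 0.34 at the transition state and C6-S4 with a bond order of 0.39. In partner A the structure has C8-C7 with a bond order of 1.38, C3-C8 with a bond order of 1.49 and C7-C6 with a bond order of 1.44. In partner B it has C1-S4 with a bond order of 1.44. Where between the two ends of the path does that place this structure? The two forming bonds have made 37% of their change in bond order on average, and the transition state is early.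

Now the direction of electron flow. The gap from the HOMO of partner A to the LUMO of partner B at B3LYP-D3(BJ)/def2-SVP, 4.0 eV, is smaller than the gap from the HOMO of partner B to the LUMO of partner A at B3LYP-D3(BJ)/def2-SVP, 5.2 eV. In the same structure, partner A has given up 0.13 e of charge at the transition state, and partner B has taken up 0.13 e of charge at the transition state.

What remains is the energy: how high is the climb, and where does the step end? Energies are given in electronic energy at ωB97M-V/def2-TZVP//B3LYP-D3(BJ)/def2-SVP in the gas phase and a barrier is counted from the separated molecules, unless something else is named. For the climb, the calculation gives a 13.9 kcal/mol barrier at ωB97M-V/def2-TZVP//B3LYP-D3(BJ)/def2-SVP in the gas phase, in electronic energy, above the separated molecules. The computed end of the step is a -36.4 kcal/mol reaction energy at ωB97M-V/def2-TZVP//B3LYP-D3(BJ)/def2-SVP in the gas phase, in electronic energy, between the separate, relaxed molecules of the two sides.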